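I start with the ring of five reacting atoms at the saddle point of `Fc1cccc([N:5]=[N+:4]=[N-:8])c1.C[C:7](C)=[CH:9]CC#N>>C[C:7]1(C)[N:8]=[N:4][N:5](c2cccc(F)c2)[C@H:9]1CC#N`. Its members are N5, N4 and N8 of the azide chain, and C7 and C9 of the alkene. N5 carries the fluorophenyl ring. N4 is the middle of the chain and has the formal positive charge. N8 is the open end and has the formal negative charge. C7 bears two methyl groups. C9 bears one hydrogen and a methylene linked to the cyano group.

The step drawn here, read from left to right, is a 1,3-dipolar cycloaddition of an azide to an alkene.

Now I read the bonds off the drawing. N5-C9 forms. N8-C7 forms. Each new bond joins an end of the chain to an alkene carbon: N5 goes to the carbon with the hydrogen, N8 to the carbon with the two methyl groups. N5-N4 drops to a single bond. C9-C7 drops to a single bond. The product has a five-membered ring, running C7, N8, N4, N5, C9 and back to C7. The methyl groups stay on C7 and the side chain stays on C9. The fluorophenyl ring and the cyano group are drawn alike on both sides. That settles the structures, and I move on to energies.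

The saddle point and the minima on both sides were optimised at B3LYP-D3(BJ)/def2-SVP. Every other level here is a single point on those geometries. The setting, unless another is named: electronic energy, B3LYP-D3(BJ)/def2-SVP, the gas phase, with a barrier measured from the separated molecules. I have two questions. What does each change of level do to the barrier? How high is the barrier at each level?

I take the shifts in order, beginning with the dispersion term. At B3LYP-D3(BJ)/def2-SVP, in electronic energy, the D3(BJ) dispersion term lowers the barrier, counted from the separated molecules, by 11.8 kcal/mol. Next I keep the basis set and change the functional. Going from B3LYP-D3(BJ)/def2-SVP to ωB97X-D/def2-SVP//B3LYP-D3(BJ)/def2-SVP, in electronic energy in the gas phase, raises the barrier, counted from the separated molecules, by 4.7 kcal/mol. Then I keep that functional and change the basis set. Going from B3LYP-D3(BJ)/def2-SVP to ωB97X-D/def2-TZVP//B3LYP-D3(BJ)/def2-SVP, in electronic energy in the gas phase, raises the barrier, counted from the separated molecules, by 9.7 kcal/mol.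

Now the barriers themselves, in the same order. With the saddle point and the minima on both sides kept as optimised at B3LYP-D3(BJ)/def2-SVP, the barrier in electronic energy above the separated molecules in the gas phase comes to 13.1 kcal/mol at B3LYP-D3(BJ)/def2-SVP, 24.9 kcal/mol at B3LYP/def2-SVP, 17.8 kcal/mol at ωB97X-D/def2-SVP and 22.8 kcal/mol at ωB97X-D/def2-TZVP.

One question remains. How much energy separates the two sides of the step at each level? I begin at the geometry's own level, with a -29.1 kcal/mol reaction energy at B3LYP-D3(BJ)/def2-SVP in the gas phase, in electronic energy, between the separate, relaxed molecules of the two sides. The next entry is a -19.1 kcal/mol reaction energy at B3LYP/def2-SVP//B3LYP-D3(BJ)/def2-SVP in the gas phase, in electronic energy, between the separate, relaxed molecules of the two sides. After the change of functional I write down a -36.3 kcal/mol reaction energy at ωB97X-D/def2-SVP//B3LYP-D3(BJ)/def2-SVP in the gas phase, in electronic energy, between the separate, relaxed molecules of the two sides. The change of basis set brings me to a -29.6 kcal/mol reaction energy at ωB97X-D/def2-TZVP//B3LYP-D3(BJ)/def2-SVP in the gas phase, in electronic energy, between the separate, relaxed molecules of the two sides.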